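The case begins with two small molecules and the groups that sit at their reacting ends. The ylide `C/[N+:8]([CH2-:4])=[CH:3]/c1ccc([N+](=O)[O-])cc1` has a three-atom unit running from C3 through N8 to C4. N8 carries a methyl group and a formal positive charge. C4 is a bare methylene end with a formal negative charge. C3 carries one hydrogen and a para-nitrophenyl group, with the nitro group at the far side of the ring. The alkyne `Br[C:1]#[CH:5]` is equally plain: bromine stands on C1 and a hydrogen on C5. Each of the two ylide ends, C3 and C4, can bond to one alkyne carbon, so a five-membered ring closes around N8 whichever way the molecules meet.

Two pairings are open, and they differ in where bromine lands in that ring. The substituted carbon at unsubstituted carbon path is drawn as `C/[N+:8]([CH2-:4])=[CH:3]/c1ccc([N+](=O)[O-])cc1.Br[C:1]#[CH:5]>>C[N:8]1[CH2:4][C:1](Br)=[CH:5][C@@H:3]1c1ccc([N+](=O)[O-])cc1`: C3-C5 forms and C4-C1 forms. Its product, `C[N:8]1[CH2:4][C:1](Br)=[CH:5][C@@H:3]1c1ccc([N+](=O)[O-])cc1`, has bromine on the ring carbon joined to the methylene C4. The substituted carbon at substituted carbon path is drawn as `C/[N+:8]([CH2-:4])=[CH:3]/c1ccc([N+](=O)[O-])cc1.Br[C:1]#[CH:5]>>C[N:8]1[CH2:4][CH:5]=[C:1](Br)[C@@H:3]1c1ccc([N+](=O)[O-])cc1`: C3-C1 forms and C4-C5 forms. Its product, `C[N:8]1[CH2:4][CH:5]=[C:1](Br)[C@@H:3]1c1ccc([N+](=O)[O-])cc1`, has bromine on the ring carbon joined to C3, beside the carbon that bears the aryl group. In both products C1-C5 is drawn as the double bond of the ring, and C3 is drawn as a stereocentre.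

From the structures one would expect the choice between these pairings to rest on two things: the match of the frontier orbitals and the penalty for placing the two substituted ends together. The forecaster reasoned that the nitroaryl group would pull electron density out of C3 and into the ring. It reasoned that the filled frontier orbital of the ylide would therefore be largest at C4. The forecaster thought that bromine would donate lone-pair density into the alkyne and polarise the empty orbital toward C5, a premise that is probably mistaken, since such donation polarises the filled orbital toward C5 and the empty one toward C1. From that premise the forecaster argued that the best match would pair C4 with C5 and C3 with C1. The forecaster judged that the meeting of the two substituted ends would work against that match, and that the electronic discrimination would be small. The forecaster expected that the substituted carbon at substituted carbon path would have the lower barrier.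

Unless something else is named, an energy here is an electronic energy at ωB97M-V/def2-TZVP on geometries from B3LYP-D3(BJ)/def2-SVP in the gas phase and a barrier is counted from the separated molecules. The blind forecast that the substituted carbon at substituted carbon path would have the lower barrier does not hold: the barrier in electronic energy above the separated molecules at ωB97M-V/def2-TZVP//B3LYP-D3(BJ)/def2-SVP in the gas phase on the substituted carbon at substituted carbon path, 1.4 kcal/mol, and that on the substituted carbon at unsubstituted carbon path, 1.5 kcal/mol, are about the same.

How far have the new bonds come at each transition state? Two measures serve here, the distances between the reacting carbons and the bond orders. By bond order is meant the Wiberg bond order in the IAO basis, at B3LYP-D3(BJ)/def2-SVP. Consider the pairing that joins C3 to the hydrogen-bearing alkyne carbon. C3-C5 at the transition state of the substituted carbon at unsubstituted carbon path, 2.60 Å, is longer than C4-C1, 2.40 Å. In bond order, C3-C5 stands at 16% of its change in bond order at the transition state of the substituted carbon at unsubstituted carbon path, and C4-C1 stands at 21% of its change in bond order.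

The other pairing can be read the same way. C3-C1 at the transition state of the substituted carbon at substituted carbon path, 2.59 Å, is longer than C4-C5, 2.44 Å. In bond order, C3-C1 stands at 15% of its change in bond order at the transition state of the substituted carbon at substituted carbon path, and C4-C5 stands at 20% of its change in bond order. As for the place of these saddle points along the reaction coordinate, the transition state is early in both paths.

The two barriers can now be set side by side. The barrier in electronic energy above the separated molecules at ωB97M-V/def2-TZVP//B3LYP-D3(BJ)/def2-SVP in the gas phase of the substituted carbon at unsubstituted carbon path and that of the substituted carbon at substituted carbon path lie 0.1 kcal/mol apart, which counts as about the same. The substituted carbon at substituted carbon path and the substituted carbon at unsubstituted carbon path lie too close to name a winner.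

Each path ends in its own bromine-bearing five-membered ring, and the two ring products can be compared as well. The reaction energy in electronic energy between the separate, relaxed molecules of the two sides at ωB97M-V/def2-TZVP//B3LYP-D3(BJ)/def2-SVP in the gas phase on the substituted carbon at substituted carbon path, -90.5 kcal/mol, and that on the substituted carbon at unsubstituted carbon path, -90.2 kcal/mol, are about the same. The barriers can also be compared at the level that supplied the geometries: the barrier in electronic energy above the separated molecules at B3LYP-D3(BJ)/def2-SVP in the gas phase on the substituted carbon at substituted carbon path, -0.8 kcal/mol, and that on the substituted carbon at unsubstituted carbon path, -0.4 kcal/mol, are about the same.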